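`[NH:1]=[NH+:3][NH-:5].[CH2:4]=[CH2:6]`

Two bonds have to be made in this step, N1-C4 and N5-C6, and no drawn bond has to be broken outright: N1-N3 drops to a single bond and C4-C6 drops to a single bond, each staying in place as a link of the product. The whole change is written `[NH:1]=[NH+:3][NH-:5].[CH2:4]=[CH2:6]>>[NH:1]1[NH:3][NH:5][CH2:6][CH2:4]1`. One partner, `[NH:1]=[NH+:3][NH-:5]`, is an open chain of three nitrogen atoms, each bearing one hydrogen, with N1 doubly bonded to N3, the formal positive charge on N3 and the formal negative charge on N5. The other partner, `[CH2:4]=[CH2:6]`, is ethylene, with two hydrogens on each of C4 and C6, which are joined by the double bond. N1 and N5 are the ends of the chain, and C4 and C6 are the ends of the double bond, so joining end to end closes a ring. The product, `[NH:1]1[NH:3][NH:5][CH2:6][CH2:4]1`, is that ring, five-membered, running N1, N3, N5, C6, C4, with every ring bond drawn single and no formal charge left. Every atom keeps the hydrogens it carried in the partners, so no hydrogen moves. The calculation's transition state has the reacting atoms in a ring of five atoms.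

The discussion stays with this one step and with what the calculation shows along its path. Several things are open. Where on the path does the transition state lie? How high is it? Do N1-C4 and N5-C6 change together, or one after the other? Does the path pass through more than one stage?

Throughout, energies are given in electronic energy at B3LYP-D3(BJ)/def2-SVP in the gas phase, unless something else is named, and a barrier is counted from the complex of the two partners. For the changing bonds, the bond orders are of Wiberg's kind, in the IAO basis and the charges are IAO charges.

The reactant end of the stretch is the place to begin, and the thing to look at in the molecule there is the distance from each end of the chain to its carbon atom. 4% into the stretch of the path in which the bonds change, the electronic energy at B3LYP-D3(BJ)/def2-SVP in the gas phase stands at 3.4 kcal/mol above the complex of the two partners; N1-C4 is 2.67 Å long (bond order 0.07), N5-C6 is 2.67 Å long (0.07).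

Next to look at is the saddle point and its place on the same stretch. In the calculation, the transition state comes at 51% of the stretch of the path in which the bonds change. Judged by how far the bond changes have come, the transition state is central. The height of that saddle point comes out as a 16.1 kcal/mol barrier in electronic energy above the complex of the two partners at B3LYP-D3(BJ)/def2-SVP in the gas phase. Beside it stands an 18.3 kcal/mol barrier in electronic energy above the complex of the two partners at ωB97M-V/def2-TZVP//B3LYP-D3(BJ)/def2-SVP in the gas phase.

Now the two new bonds, taken one at a time on the same stretch. N1-C4 is half changed at 56% of the stretch of the path in which the bonds change, and N5-C6 is half changed at 56% of that stretch. The comparison at the saddle point and along the whole stretch completes the answer. At the transition state, N5-C6 and N1-C4 are about equally far along. Along the path N5-C6 and N1-C4 change together. As for the number of stages, the path has a single stage.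

What remains is the product end of the stretch, where the ring drawn for the product is the structure to compare with. 96% into the stretch of the path in which the bonds change, the electronic energy at B3LYP-D3(BJ)/def2-SVP in the gas phase stands at 21.4 kcal/mol below the complex of the two partners; N1-C4 is 1.62 Å long (bond order 0.94), N5-C6 is 1.62 Å long (0.94).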